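The reacting atoms of the two partners can be read off the drawings. In `[CH2:6]=[N+:9]=[N-:5]` a chain of three atoms runs from the methylene carbon C6 through the central nitrogen N9 to the terminal nitrogen N5; C6 carries two hydrogens, N9 a formal positive charge and N5 a formal negative charge. In `COC[C:1]#[CH:7]` a triple bond joins C1 to C7. C1 carries the methoxymethyl group, and C7 carries a single hydrogen. The oxygen of that group stands one carbon removed from C1. Each end of the chain must bond to one end of the triple bond, and that can happen in two ways. On the path named substituted carbon at carbon, C6-C1 and N5-C7 form: `[CH2:6]=[N+:9]=[N-:5].COC[C:1]#[CH:7]>>COC[C:1]1=[CH:7][N:5]=[N:9][CH2:6]1`. The ring of the product `COC[C:1]1=[CH:7][N:5]=[N:9][CH2:6]1` runs C1, C7, N5, N9, C6, with the methoxymethyl group on C1 beside the methylene carbon. On the path named substituted carbon at nitrogen, C6-C7 and N5-C1 form: `[CH2:6]=[N+:9]=[N-:5].COC[C:1]#[CH:7]>>COC[C:1]1=[CH:7][CH2:6][N:9]=[N:5]1`. The ring of the product `COC[C:1]1=[CH:7][CH2:6][N:9]=[N:5]1` runs C1, C7, C6, N9, N5, with the methoxymethyl group on C1 beside nitrogen. Each product ring has five atoms, and on both paths C6-N9 drops to a single bond and C1-C7 drops to a double bond.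

The forecaster reasoned that the main interaction would run from a filled orbital with its largest lobe at C6 into the empty orbital of the triple bond. The forecaster reasoned that this empty orbital would have its larger lobe on the terminal carbon C7. The forecaster judged that the mild pull of the methoxymethyl group would point the same way. The forecaster argued that the slimmer nitrogen end would sit more comfortably beside C1 and its chain. The forecaster expected that the path named substituted carbon at nitrogen would have the lower barrier. The forecaster thought that the weakly polarizing substituent would limit the gap between the two barriers.

Here the level is ωB97M-V/def2-TZVP//B3LYP-D3(BJ)/def2-SVP in the gas phase, energies are told in electronic energy and a barrier is measured from the separated molecules, save where something else is named. The blind forecast that the substituted carbon at nitrogen path would have the lower barrier holds: the barrier in electronic energy above the separated molecules at ωB97M-V/def2-TZVP//B3LYP-D3(BJ)/def2-SVP in the gas phase on the substituted carbon at carbon path, 16.0 kcal/mol, is higher than that on the substituted carbon at nitrogen path, 14.7 kcal/mol. On the size of the separation, the blind forecast of 2.0 kcal/mol for the gap by which the substituted carbon at nitrogen path would lie below the other, both barriers taken in electronic energy above the separated molecules at ωB97M-V/def2-TZVP//B3LYP-D3(BJ)/def2-SVP in the gas phase, came out 0.7 kcal/mol too large, which counts as a hit.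

Now the transition states. Each has a ring of five reacting atoms. By bond order is meant the Wiberg bond order in the IAO basis, by charge the IAO charge, at B3LYP-D3(BJ)/def2-SVP. C6-C1 has covered 30% of the way to its product bond order at the transition state of the substituted carbon at carbon path, and N5-C7 has covered 23% of the way to its product bond order. For the other orientation, C6-C7 has covered 30% of the way to its product bond order at the transition state of the substituted carbon at nitrogen path, and N5-C1 has covered 20% of the way to its product bond order. The transition state is early in both paths.

The substituted carbon at nitrogen path is favoured over the substituted carbon at carbon path, of the paths computed. In numbers, the barrier in electronic energy above the separated molecules at ωB97M-V/def2-TZVP//B3LYP-D3(BJ)/def2-SVP in the gas phase of the substituted carbon at carbon path lies 1.3 kcal/mol above that of the substituted carbon at nitrogen path.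

How is charge spread over the reacting atoms at the two saddle points? At the chain carbon, the charge on C6 at the transition state of the substituted carbon at nitrogen path, -0.29 e, and that at the transition state of the substituted carbon at carbon path, -0.30 e, are about the same. The other end of the chain shows a charge of -0.08 e on N5 at the transition state of the substituted carbon at carbon path, set beside a charge of -0.10 e on N5 at the transition state of the substituted carbon at nitrogen path. The substituted carbon shows a charge of -0.07 e on C1 at the transition state of the substituted carbon at carbon path, set beside a charge of -0.08 e on C1 at the transition state of the substituted carbon at nitrogen path. The terminal alkyne carbon shows a charge of -0.26 e on C7 at the transition state of the substituted carbon at carbon path, set beside a charge of -0.24 e on C7 at the transition state of the substituted carbon at nitrogen path.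

Beyond the saddle points lie the two products: the reaction energy in electronic energy between the separate, relaxed molecules of the two sides at ωB97M-V/def2-TZVP//B3LYP-D3(BJ)/def2-SVP in the gas phase on the substituted carbon at nitrogen path, -58.9 kcal/mol, is lower than that on the substituted carbon at carbon path, -57.3 kcal/mol. The barriers at the level of the geometries can be set beside those above: the barrier in electronic energy above the separated molecules at B3LYP-D3(BJ)/def2-SVP in the gas phase on the substituted carbon at nitrogen path, 11.3 kcal/mol, is lower than that on the substituted carbon at carbon path, 12.7 kcal/mol.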